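`N#CC[C@@H:4]1[CH:6]=[CH:5][S:2]1`

Student: What can I read off this sulfur ring and the open chain it gives, and how does the calculation treat the two sides of the step?

Tutor: Look first at what sits on the reacting atoms. C4 bears one hydrogen and a cyanomethyl group, and that group is the one substituent on the ring. C4 is also a stereocentre in the reactant. The step as drawn is `N#CC[C@@H:4]1[CH:6]=[CH:5][S:2]1>>N#CC/[CH:4]=[CH:6]/[CH:5]=[S:2]`. The step drawn here, read from left to right, is a four-electron ring opening of a 2H-thiete. The reactant `N#CC[C@@H:4]1[CH:6]=[CH:5][S:2]1` is a four-membered ring of S2, C4, C6 and C5, with a double bond between C5 and C6. The product `N#CC/[CH:4]=[CH:6]/[CH:5]=[S:2]` is an open chain, a thioaldehyde with S2 at its end. The S2-C4 bond breaks. The S2-C5 bond rises to a double bond, and the C6-C4 bond rises to a double bond as well. The C5-C6 bond drops to a single bond. The new double bond at C4 is drawn trans, with the cyanomethyl group opposite C5 across it, and C4 is no stereocentre in the product.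

For both reaction energies the reactant side's energy is taken off the product side's: a difference between the reactant and the product, each at its lowest located minimum; the class is one in which one molecule becomes another; geometries, harmonic frequencies and energies are all computed at B3LYP-D3(BJ)/def2-SVP in the gas phase; 298.15 K, every species an ideal gas at 1 atm. A correction of -1.1 kcal/mol leads from this step's reaction energy of -8.7 kcal/mol in electronic energy to -9.8 kcal/mol in free energy. The number of molecules stays the same, so translation and nearly all rotation carry over: the entropy term alone comes to -1.1 kcal/mol. Over all 14,077 computed steps in which one molecule becomes another, whatever their class, none larger than 26 non-hydrogen atoms, the correction has a median of 0.0 kcal/mol, and four in five lie between -1.7 kcal/mol and +2.8 kcal/mol; for a step whose class is not counted, that gives: the electronic reaction energy as it stands, margin 2.8 kcal/mol. Narrowed to this class (52 counted steps) the median correction is -0.9 kcal/mol and four in five fall between -1.5 kcal/mol and -0.2 kcal/mol; the step told here stands inside that range. To estimate the reaction energy in free energy of a further step of this class, take 0.9 kcal/mol off its electronic reaction energy and allow 0.7 kcal/mol (how far that range reaches from its median); neither margin says how accurate a reaction energy is at this level: each measures the spread of the correction. Worked on this step, the rule by the count of molecules keeps -8.7 kcal/mol; computed: -9.8 kcal/mol; 1.1 kcal/mol apart, inside the count's margin of 2.8 kcal/mol. Worked with the class's median, -8.7 kcal/mol less 0.9 kcal/mol comes to -9.6 kcal/mol, 0.2 kcal/mol from the computed -9.8 kcal/mol, inside the class's margin of 0.7 kcal/mol; of the two the class's rule lands nearer.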